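Which bonds change in `c1coc([C:2]#[CH:6])c1.C[BH:7]C>>C[B:7](C)/[CH:6]=[CH:2]/c1ccco1`, and what barrier does the calculation give for this step?

C6-B7 and C2-H7 have to be made, and B7-H7 has to be broken. As drawn, from left to right, this step is a hydroboration of an alkyne by a free monomeric borane, boron and hydrogen adding to one side over four centres. The alkyne partner is `[CH:6]#[C:2]c1ccco1`, a furan carrying an ethynyl group on the ring carbon next to the ring oxygen. Its five-membered ring holds four carbons and that oxygen. In the side chain, C2 is the inner alkyne carbon, bonded to the ring, and C6 is the terminal carbon, which carries one hydrogen. The borane is `C[BH:7]C`, dimethylborane, in which B7 carries two methyl groups and H7. In the product, `C[B:7](C)/[CH:6]=[CH:2]/c1ccco1`, C6-C2 is a double bond where the alkyne had a triple bond. C6 now bears the dimethylboryl group and one hydrogen, and C2 bears the furan ring and the former H7. As drawn, B7 and the furan ring stand trans across the new double bond.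

Gas phase, electronic energies, barriers from the separated molecules; the geometries come from B3LYP-D3(BJ)/def2-SVP. At B3LYP/def2-SVP this step's barrier is 7.7 kcal/mol, at B3LYP-D3(BJ)/def2-SVP 2.2 kcal/mol: a move by -5.5 kcal/mol. That move has a median of -6.3 kcal/mol in its class (126 steps computed alike) and runs from -8.4 kcal/mol to -5.3 kcal/mol in eight of ten: this step lies inside that span. What carries over to a next step computed alike is the barrier at B3LYP/def2-SVP plus the class's median, with an allowance of 2.1 kcal/mol, as an estimate of the barrier at B3LYP-D3(BJ)/def2-SVP: eight of ten or more of the counted steps lay inside. If nothing is added, this step's barrier at B3LYP/def2-SVP is 5.5 kcal/mol off the one at B3LYP-D3(BJ)/def2-SVP; counting the median in, the sum is 1.4 kcal/mol, the distance 0.8 kcal/mol: within the allowance. This step is itself among the 126 steps counted.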